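`COC(=O)[C@]1(SC)C[C@@:2]2(C)[N:4]=[N:7][C@@H:6]1[N:1]=[N:8]2`

Let us look at the two bridgeheads as drawn. C2 carries a methyl group and has a methylene next to it. C6 carries a hydrogen, and its neighbour in the ring is a quaternary carbon bearing an ester group and a methylthio group. That carbon and the methylene make up one bridge between C2 and C6. An azo bridge through N4 and N7 makes the second, and an azo bridge through N1 and N8 makes the third.

Here is the step on the board: `COC(=O)[C@]1(SC)C[C@@:2]2(C)[N:4]=[N:7][C@@H:6]1[N:1]=[N:8]2>>COC(=O)[C@]1(SC)C[C:2](C)=[N:4][N:7]=[CH:6]1.[N:1]#[N:8]`.

As drawn, from left to right, this step is a retro-Diels-Alder loss of dinitrogen from the bicyclic adduct of an azine and an alkene.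

Reading the drawing from left to right, C2-N8 breaks and N1-C6 breaks, and N1 and N8 leave as a molecule of their own. The N8-N1 bond rises to a triple bond. C2-N4 and C6-N7 each rise to a double bond, and N7-N4 drops to a single bond. What stays behind is a six-membered ring that keeps the methyl group, the ester group and the methylthio group: `COC(=O)[C@@]1(SC)C=NN=C(C)C1`.

What should we expect from these structures alone? The forecaster pictured a rigid cage rich in nitrogen and primed to gain conjugation. It reasoned that nothing in the structure impedes the fragmentation. So the barrier should be low. The forecaster reasoned that a triple bond of exceptional strength and a conjugated ring replace the cage. The reaction energy should then be strongly negative.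

Now, how high is the climb? What follows is electronic energy at ωB97M-V/def2-TZVP on geometries from B3LYP-D3(BJ)/def2-SVP in the gas phase wherever nothing else is named, with each barrier counted from the reactant at its lowest located minimum. With that settled, the calculation arrives at a barrier in electronic energy above the reactant at its lowest located minimum at ωB97M-V/def2-TZVP//B3LYP-D3(BJ)/def2-SVP in the gas phase that comes to 11.8 kcal/mol. The blind forecast of 14.0 kcal/mol for the barrier in electronic energy above the reactant at its lowest located minimum at ωB97M-V/def2-TZVP//B3LYP-D3(BJ)/def2-SVP in the gas phase lies 2.2 kcal/mol over the calculated value.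

The path has a starting point of its own, and from there we read a barrier in electronic energy above the minimum at the reactant end of the path at ωB97M-V/def2-TZVP//B3LYP-D3(BJ)/def2-SVP in the gas phase that comes to 10.5 kcal/mol.

What does the level of theory do to the number? Keeping the structures of the saddle point and of the minima on both sides as B3LYP-D3(BJ)/def2-SVP gave them, the barrier in electronic energy above the reactant at its lowest located minimum in the gas phase is 8.8 kcal/mol at B3LYP-D3(BJ)/def2-SVP, 7.7 kcal/mol at B3LYP-D3(BJ)/def2-TZVP, 11.9 kcal/mol at ωB97X-D/6-311+G(d,p) and 11.8 kcal/mol at ωB97M-V/def2-TZVP. Two shifts go on the board beside that. Set against B3LYP-D3(BJ)/def2-SVP, B3LYP-D3(BJ)/def2-TZVP//B3LYP-D3(BJ)/def2-SVP lowers the barrier, counted from the reactant at its lowest located minimum, by 1.1 kcal/mol, both in electronic energy in the gas phase. Set against B3LYP-D3(BJ)/def2-SVP, ωB97X-D/6-311+G(d,p)//B3LYP-D3(BJ)/def2-SVP raises the barrier, counted from the reactant at its lowest located minimum, by 3.1 kcal/mol, both in electronic energy in the gas phase.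

That leaves where the step leads. The step closes with a -39.5 kcal/mol reaction energy in electronic energy between the minima at the two ends of the path at ωB97M-V/def2-TZVP//B3LYP-D3(BJ)/def2-SVP in the gas phase. Beside it stands a -37.7 kcal/mol reaction energy in electronic energy between the minima at the two ends of the path at B3LYP-D3(BJ)/def2-SVP in the gas phase. We also write down a -37.9 kcal/mol reaction energy in electronic energy between the separate, relaxed molecules of the two sides at ωB97M-V/def2-TZVP//B3LYP-D3(BJ)/def2-SVP in the gas phase. The blind forecast of -52.0 kcal/mol for the reaction energy in electronic energy between the separate, relaxed molecules of the two sides at ωB97M-V/def2-TZVP//B3LYP-D3(BJ)/def2-SVP in the gas phase lies 14.1 kcal/mol under the calculated value.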